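Two bonds have to be made in `C/[N+:4]([CH2-:3])=[CH:6]/C#N.C/[CH:2]=[N:7]/C>>C[N:4]1[CH2:3][N:7](C)[C@H:2](C)[C@@H:6]1C#N`: C6-C2 and C3-N7. C2-N7 and N4-C6 drop to single bonds in the same step. Look at the atoms involved: C3 is the methylene end of the dipole, C6 carries the cyano group, and C2 carries a methyl group. The product is a five-membered ring with two ring nitrogens and a cyano group on it.

The step drawn here, read from left to right, is a 1,3-dipolar cycloaddition of an azomethine ylide to an imine.

How high is the barrier of this step? You will meet several numbers for one and the same saddle point, all of them correct. Which kind of energy is meant, and from where is it counted? The transition state in this calculation has the exo shape.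

Let us fix a convention before we quote anything. What follows is electronic energy at ωB97M-V/def2-TZVP on geometries from B3LYP-D3(BJ)/def2-SVP in the gas phase, with each barrier counted from the separated molecules, wherever nothing else is named. The calculation puts the climb to the saddle point at a 5.0 kcal/mol barrier at ωB97M-V/def2-TZVP//B3LYP-D3(BJ)/def2-SVP in the gas phase, in electronic energy, above the separated molecules.

Now walk through the kinds of energy, starting from that bare electronic energy. Zero-point energy is the vibrational energy that a molecule keeps even in its lowest state. With that term included, you have a 7.2 kcal/mol barrier at ωB97M-V/def2-TZVP//B3LYP-D3(BJ)/def2-SVP in the gas phase, in electronic energy with zero-point energy, above the separated molecules. Next comes enthalpy, and there you read a 6.2 kcal/mol barrier at ωB97M-V/def2-TZVP//B3LYP-D3(BJ)/def2-SVP in the gas phase, in enthalpy, above the separated molecules. Free energy is the next stop, with a 20.8 kcal/mol barrier at ωB97M-V/def2-TZVP//B3LYP-D3(BJ)/def2-SVP in the gas phase, in free energy (harmonic, 1 atm), above the separated molecules. What about the low modes? The same saddle point stands at a 20.7 kcal/mol barrier at ωB97M-V/def2-TZVP//B3LYP-D3(BJ)/def2-SVP in the gas phase, in free energy (low modes after Grimme, 1 atm), above the separated molecules. And the standard state? Here the figure to quote is an 18.8 kcal/mol barrier at ωB97M-V/def2-TZVP//B3LYP-D3(BJ)/def2-SVP in the gas phase, in free energy (low modes after Grimme, 1 M), above the separated molecules.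

From where is the count taken? Up to now, from the separated molecules. But the two partners also form a complex, and that minimum is a starting point of its own. From the complex, the computed climb is a 10.9 kcal/mol barrier at ωB97M-V/def2-TZVP//B3LYP-D3(BJ)/def2-SVP in the gas phase, in electronic energy, above the complex of the two partners. On the free-energy side, the same zero gives a 13.9 kcal/mol barrier at ωB97M-V/def2-TZVP//B3LYP-D3(BJ)/def2-SVP in the gas phase, in free energy (low modes after Grimme, 1 M), above the complex of the two partners.

How far apart do the two zeros lie? Counted from the complex of the two partners the barrier in electronic energy at B3LYP-D3(BJ)/def2-SVP in the gas phase is 7.4 kcal/mol higher than counted from the separated molecules. One caution: in a basis of this size each partner borrows the other's basis functions once the two are close, which lowers the complex and the transition state by a few kcal/mol against the separated molecules (basis-set superposition).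

Where does the step lead? The path has a reaction energy of -36.9 kcal/mol at B3LYP-D3(BJ)/def2-SVP in the gas phase, in electronic energy, between the minima at the two ends of the path. The same path has a reaction energy of -44.2 kcal/mol at ωB97M-V/def2-TZVP//B3LYP-D3(BJ)/def2-SVP in the gas phase, in electronic energy, between the minima at the two ends of the path.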